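Which bonds change in the step `[NH:1]=[CH2:2].C=[CH:5][CH:6](NC)[OH:3]>>CN[CH:6]=[O:3].C=[CH:5][CH2:2][NH2:1]`, and what barrier does it carry?

N1 and C2 are the two ends of the double bond of the imine `[CH2:2]=[NH:1]`: N1 bears one hydrogen, C2 bears two, and neither carries any other group. The other molecule, `C=[CH:5][CH:6]([OH:3])NC`, has its substituents gathered on one carbon. C6 bears the hydroxyl oxygen O3 with its hydrogen H3, a methylamino group joined through its nitrogen, one hydrogen, and a vinyl group joined through C5. C5 is the inner carbon of that vinyl group, and its double bond to the unlabelled methylene end stands on both sides of the reaction as drawn.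

Its class: steps of two public data sets, computed anew, in which bonds between the same elements form, break and change their order in the same pattern.

Two bonds form: C2-C5 forms and joins the imine carbon to the vinyl group, and N1-H3 forms and places H3 on the imine nitrogen. Two bonds break: C5-C6 breaks and frees the vinyl group from C6, and H3-O3 breaks and frees H3 from the oxygen. In the same step C6-O3 rises to a double bond and C2-N1 drops to a single bond. At the saddle point the reacting atoms N1, C2, C5, C6, O3 and H3 form a ring of six atoms. Two molecules leave: N-methylformamide, `CN[CH:6]=[O:3]`, in which C6 is now a carbonyl carbon bearing the methylamino group, and allylamine, `C=[CH:5][CH2:2][NH2:1]`, in which C2 is a methylene carbon between the vinyl group and an amino group that holds H3.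

Counted from the separated molecules: electronic energies, gas phase, geometries from B3LYP-D3(BJ)/def2-SVP throughout. 39.0 kcal/mol at B3LYP/def2-SVP, 33.1 kcal/mol at B3LYP-D3(BJ)/def2-SVP: this step's barrier moves by -5.9 kcal/mol between the two. The 130 steps of its class computed alike show -6.7 kcal/mol in the median for that change, eight of ten between -8.1 kcal/mol and -5.5 kcal/mol: this step lies inside that span. Add the class's median to a barrier at B3LYP/def2-SVP: in eight of ten or more of these steps the sum lay within 1.4 kcal/mol of the barrier at B3LYP-D3(BJ)/def2-SVP; on a next step of the class allow for as much. For this step the sum is 32.3 kcal/mol and the barrier at B3LYP-D3(BJ)/def2-SVP 33.1 kcal/mol: 0.8 kcal/mol apart, within the allowance; without the median added the miss is 5.9 kcal/mol; this step is one of the 130 steps counted.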